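Start with what sits where, and read this reaction from left to right: `CC(=O)OC[C:5]1=[CH:2][CH:7]=[CH:1][C@@H:6]1[SiH3:4]>>CC(=O)OC[C:5]1=[CH:6][C@@H:1]([SiH3:4])[CH:7]=[CH:2]1`. What do you see on the left? You see a five-membered carbon ring with two double bonds, C2-C5 and C1-C7, so the ring is a cyclopentadiene. Which atom carries what? C6 is the one saturated ring carbon, and it holds a hydrogen and the silyl group, whose silicon is Si4. C5, its neighbour on one side, bears the acetoxymethyl group and no hydrogen. C1, its neighbour on the other side, bears a hydrogen, and C7 and C2 each bear one as well.

Now look at the right-hand side. What is different there? Si4 stands on C1, and C1 is the saturated ring carbon, with one hydrogen beside the silyl group. C6 carries its hydrogen and is doubly bonded to C5. The acetoxymethyl group is still on C5, and none of its bonds changes. So the silyl group has passed from one ring carbon to the adjacent one, and the ring keeps all five of its atoms.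

What must happen to the bonds? At silicon, Si4-C6 breaks and Si4-C1 forms, so Si4 has one bond to the ring on each side of the arrow, and it keeps its three hydrogens. Count the double bonds too: there are two on the left and two on the right, but they stand in different places. In the product they are C6-C5 and C7-C2.

How high is the barrier to this shift of Si4? Each number in a solvent rests on single points at the gas-phase geometries, in electronic energy at B3LYP-D3(BJ)/def2-SVP, and is set against the gas phase; the barrier is counted from the minimum at the reactant end of the path; up to 0.5 kcal/mol counts as about the same. For the passage of Si4 from C6 to C1, the calculation gives a barrier of 13.2 kcal/mol in the gas phase. For acetonitrile, the conductor-like model lowers the barrier by 0.4 kcal/mol; SMD lowers it by 0.2 kcal/mol: both count as about the same as in the gas phase. For toluene, the conductor-like model lowers the barrier by 0.2 kcal/mol; SMD leaves it unchanged to the tenth of a kcal/mol: both count as about the same as in the gas phase. In the conductor-like model the barrier comes out about the same in acetonitrile and in toluene: 0.2 kcal/mol apart. Charges are IAO charges. The labelled atoms are, as drawn, the ring carbons C1, C2, C5, C6 and C7 and the silicon Si4, and at them Si4-C1 forms, Si4-C6 breaks, C6-C5 rises to a double bond, C7-C2 rises to a double bond, C1-C7 drops to a single bond and C2-C5 drops to a single bond. Signs aside, the labelled atoms bear about as much charge at the transition state as at the reactant end of the path. In every 100 steps computed alike whose labelled atoms bear about as much charge, signs aside, at the transition state, acetonitrile in the conductor-like model lowers the barrier in 51, raises it in 16 and leaves it about the same in 33: this step belongs to the 33 with about the same barrier; in SMD acetonitrile leaves this step's barrier about the same.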